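I take the two molecules as drawn: `[CH:7]#[N+:2][CH2-:8]` and `c1cncc(C[C:4]#[CH:6])c1`. N2 carries the formal positive charge. C7 is its neighbour on one side and has one hydrogen. C8 is its neighbour on the other side, a methylene end with the formal negative charge. In the other molecule, C4 and C6 are the alkyne carbons. C6 bears a hydrogen. C4 bears a methylene group that links it to a pyridine ring. I write the whole step down: `[CH:7]#[N+:2][CH2-:8].c1cncc(C[C:4]#[CH:6])c1>>c1cncc(C[C:4]2=[CH:6][CH:7]=[N:2][CH2:8]2)c1`. Two bonds form: C7-C6 and C8-C4. The product holds a five-membered ring.

As drawn, from left to right, this step is a 1,3-dipolar cycloaddition of a nitrile ylide to an alkyne.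

Now the forecast from the structures. The forecaster reasoned that a nitrile ylide was intrinsically high in energy. Such a dipole should meet a simple alkyne over a low barrier. The forecaster reasoned that the alkyl group on C4 would put the barrier above that of the parent dipole with acetylene. The forecaster reasoned that the ylide and the alkyne would give two strong new bonds. It expected the step to be strongly exothermic.

I fix the convention before I touch an energy: the level is ωB97M-V/def2-TZVP//B3LYP-D3(BJ)/def2-SVP in the gas phase, the energies are given in electronic energy and a barrier is counted from the separated molecules, unless something else is named. For the climb to the saddle point, the calculation gives a barrier that comes to 8.2 kcal/mol in electronic energy above the separated molecules at ωB97M-V/def2-TZVP//B3LYP-D3(BJ)/def2-SVP in the gas phase. The blind forecast of 9.0 kcal/mol for the barrier in electronic energy above the separated molecules at ωB97M-V/def2-TZVP//B3LYP-D3(BJ)/def2-SVP in the gas phase came out 0.8 kcal/mol too high, which counts as a hit.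

I go on to zero-point energy. That kind of energy brings a barrier that comes to 9.5 kcal/mol in electronic energy with zero-point energy above the separated molecules at ωB97M-V/def2-TZVP//B3LYP-D3(BJ)/def2-SVP in the gas phase. Enthalpy is next, and I write down a barrier that comes to 9.0 kcal/mol in enthalpy above the separated molecules at ωB97M-V/def2-TZVP//B3LYP-D3(BJ)/def2-SVP in the gas phase.

The free energy of activation is the free-energy difference between the saddle point and the starting point, the quantity that enters a rate. In the harmonic treatment I reach a barrier that comes to 21.3 kcal/mol in free energy (harmonic, 1 atm) above the separated molecules at ωB97M-V/def2-TZVP//B3LYP-D3(BJ)/def2-SVP in the gas phase. Changing the standard state, I note a barrier that comes to 19.4 kcal/mol in free energy (harmonic, 1 M) above the separated molecules at ωB97M-V/def2-TZVP//B3LYP-D3(BJ)/def2-SVP in the gas phase. The low modes come next, and I note a barrier that comes to 21.8 kcal/mol in free energy (low modes after Grimme, 1 atm) above the separated molecules at ωB97M-V/def2-TZVP//B3LYP-D3(BJ)/def2-SVP in the gas phase. With the standard state changed once again, I settle on a barrier that comes to 19.9 kcal/mol in free energy (low modes after Grimme, 1 M) above the separated molecules at ωB97M-V/def2-TZVP//B3LYP-D3(BJ)/def2-SVP in the gas phase.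

So far every count began at the separated molecules. I move the zero now. The two partners also form a complex at the reactant end of the path. From that minimum I count a barrier that comes to 14.6 kcal/mol in electronic energy above the complex of the two partners at ωB97M-V/def2-TZVP//B3LYP-D3(BJ)/def2-SVP in the gas phase. The matching count in free energy is a barrier that comes to 16.0 kcal/mol in free energy (low modes after Grimme, 1 M) above the complex of the two partners at ωB97M-V/def2-TZVP//B3LYP-D3(BJ)/def2-SVP in the gas phase. Counted from the complex of the two partners the barrier in electronic energy at B3LYP-D3(BJ)/def2-SVP in the gas phase is 7.3 kcal/mol higher than counted from the separated molecules. The depth of the complex is no sharp number here: in a double-zeta basis close partners borrow each other's basis functions, and that lowers both the complex and the transition state by a few kcal/mol against the separated molecules.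

Last, I ask where the step leads. The step has a reaction energy of -96.4 kcal/mol in electronic energy between the separate, relaxed molecules of the two sides at ωB97M-V/def2-TZVP//B3LYP-D3(BJ)/def2-SVP in the gas phase. The blind forecast of -68.0 kcal/mol for the reaction energy in electronic energy between the separate, relaxed molecules of the two sides at ωB97M-V/def2-TZVP//B3LYP-D3(BJ)/def2-SVP in the gas phase came out 28.4 kcal/mol too high. The path has a reaction energy of -90.1 kcal/mol in electronic energy between the minima at the two ends of the path at ωB97M-V/def2-TZVP//B3LYP-D3(BJ)/def2-SVP in the gas phase. The same path carries a reaction energy of -86.6 kcal/mol in electronic energy between the minima at the two ends of the path at B3LYP-D3(BJ)/def2-SVP in the gas phase.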